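In `FC(F)(F)/[CH:5]=[CH:4]/[CH:6]=[CH:2]/CCCC[CH:3]=[CH2:1]>>FC(F)(F)[C@@H:5]1[CH2:1][C@@H:3]2CCCC[C@@H:2]2[CH:6]=[CH:4]1`, the trifluoromethyl group sits on C5, at one end of the conjugated pair of double bonds C4-C5 and C2-C6. C2, at the other end, carries a chain of four methylene groups, and that chain ends at C3, the inner carbon of the terminal double bond C3-C1, whose methylene end is C1. Two bonds must form, C2-C3 and C5-C1, so a new ring closes through C5, C1, C3, C2, C6 and C4. C6-C4 rises to a double bond. C2-C6 drops to a single bond, as do C4-C5 and C3-C1. The product as drawn holds two six-membered rings that share one bond. The step drawn here, read from left to right, is an intramolecular Diels-Alder reaction. At the saddle point the ring fusion is cis.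

How high is the climb to that saddle point? And what does the phrase "the barrier" refer to, when one saddle point can be quoted in several kinds of energy and from more than one starting point?

What follows is electronic energy at ωB97M-V/def2-TZVP on geometries from B3LYP-D3(BJ)/def2-SVP in the gas phase, with each barrier counted from the reactant at its lowest located minimum, wherever nothing else is named. The reference figure for this discussion is a barrier of 28.4 kcal/mol at ωB97M-V/def2-TZVP//B3LYP-D3(BJ)/def2-SVP in the gas phase, in electronic energy, above the reactant at its lowest located minimum.

Zero-point energy is the vibrational energy that a molecule retains even in its lowest vibrational state. With this term included, the calculation arrives at a barrier of 29.4 kcal/mol at ωB97M-V/def2-TZVP//B3LYP-D3(BJ)/def2-SVP in the gas phase, in electronic energy with zero-point energy, above the reactant at its lowest located minimum. At B3LYP-D3(BJ)/def2-SVP in the gas phase, electronic energy with zero-point energy in place of electronic energy moves the barrier, counted from the reactant at its lowest located minimum, by 1.0 kcal/mol: the two values count as about the same.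

Next comes a barrier of 27.9 kcal/mol at ωB97M-V/def2-TZVP//B3LYP-D3(BJ)/def2-SVP in the gas phase, in enthalpy, above the reactant at its lowest located minimum. At B3LYP-D3(BJ)/def2-SVP in the gas phase, enthalpy in place of electronic energy moves the barrier, counted from the reactant at its lowest located minimum, by 0.5 kcal/mol: the two values count as about the same.

The passage to free energy brings a barrier of 33.4 kcal/mol at ωB97M-V/def2-TZVP//B3LYP-D3(BJ)/def2-SVP in the gas phase, in free energy (harmonic, 1 atm), above the reactant at its lowest located minimum. At B3LYP-D3(BJ)/def2-SVP in the gas phase, free energy (harmonic, 1 atm) in place of electronic energy raises the barrier, counted from the reactant at its lowest located minimum, by 5.0 kcal/mol. A separate treatment of the low vibrational modes gives a barrier of 31.9 kcal/mol at ωB97M-V/def2-TZVP//B3LYP-D3(BJ)/def2-SVP in the gas phase, in free energy (low modes after Grimme, 1 atm), above the reactant at its lowest located minimum. The standard state is the remaining choice on this ladder. The harmonic treatment then stands at a barrier of 33.4 kcal/mol at ωB97M-V/def2-TZVP//B3LYP-D3(BJ)/def2-SVP in the gas phase, in free energy (harmonic, 1 M), above the reactant at its lowest located minimum. The low-mode treatment stands at a barrier of 31.9 kcal/mol at ωB97M-V/def2-TZVP//B3LYP-D3(BJ)/def2-SVP in the gas phase, in free energy (low modes after Grimme, 1 M), above the reactant at its lowest located minimum.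

From where is the count taken? Every value so far starts from the reactant at its lowest located minimum. The reactant end of the path is also a minimum, and it serves as a starting point of its own. Counted from there, the calculation has a barrier of 25.2 kcal/mol at ωB97M-V/def2-TZVP//B3LYP-D3(BJ)/def2-SVP in the gas phase, in electronic energy, above the minimum at the reactant end of the path.

Where does the step lead? The step shows a reaction energy of -43.8 kcal/mol at ωB97M-V/def2-TZVP//B3LYP-D3(BJ)/def2-SVP in the gas phase, in electronic energy, between the minima at the two ends of the path. The calculation also has a reaction energy of -40.4 kcal/mol at B3LYP-D3(BJ)/def2-SVP in the gas phase, in electronic energy, between the minima at the two ends of the path.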